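In `CC(C)[Si:3](C)(C)[N:9](C)[C:7](C)=[O:6]>>CC(C)[Si:3](C)(C)[O:6]/[C:7](C)=[N:9]/C`, Si3-O6 forms and Si3-N9 breaks. Si3 also carries two methyl groups and an isopropyl group, and the drawing leaves those three bonds untouched. N9 carries a methyl group and is bonded to C7, while C7 carries a methyl group of its own and O6. So the silicon group moves between two atoms that share C7 as a neighbour. In the same step N9-C7 gains double-bond character and C7-O6 drops to a single bond. The step drawn here, read from left to right, is a 1,3-shift of a silyl group from nitrogen to oxygen.

How high is the saddle point between the two ends? Does that height stay put from one kind of energy to the next? From which point does the count start? And where does the step end up?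

Convention for these notes: energies are given in electronic energy at ωB97M-V/def2-TZVP//B3LYP-D3(BJ)/def2-SVP in the gas phase, unless something else is named, and a barrier is counted from the reactant at its lowest located minimum. Bare electronic energy comes first, and the calculation has a barrier of 15.6 kcal/mol in electronic energy above the reactant at its lowest located minimum at ωB97M-V/def2-TZVP//B3LYP-D3(BJ)/def2-SVP in the gas phase. The zero-point correction gives a barrier of 15.0 kcal/mol in electronic energy with zero-point energy above the reactant at its lowest located minimum at ωB97M-V/def2-TZVP//B3LYP-D3(BJ)/def2-SVP in the gas phase. Enthalpy is the next kind along, at a barrier of 14.6 kcal/mol in enthalpy above the reactant at its lowest located minimum at ωB97M-V/def2-TZVP//B3LYP-D3(BJ)/def2-SVP in the gas phase. Separately, going from electronic energy to enthalpy at B3LYP-D3(BJ)/def2-SVP in the gas phase moves the barrier, counted from the reactant at its lowest located minimum, by 1.0 kcal/mol, which counts as about the same.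

The free energy of activation is the difference in free energy between the transition state and the reactant at a given temperature and standard state, the quantity that enters a rate expression. For this step it stands at a barrier of 15.5 kcal/mol in free energy (harmonic, 1 atm) above the reactant at its lowest located minimum at ωB97M-V/def2-TZVP//B3LYP-D3(BJ)/def2-SVP in the gas phase. Separately, going from electronic energy to free energy (harmonic, 1 atm) at B3LYP-D3(BJ)/def2-SVP in the gas phase moves the barrier, counted from the reactant at its lowest located minimum, by 0.1 kcal/mol, which counts as about the same. Now the low modes: the treatment after Grimme has a barrier of 15.4 kcal/mol in free energy (low modes after Grimme, 1 atm) above the reactant at its lowest located minimum at ωB97M-V/def2-TZVP//B3LYP-D3(BJ)/def2-SVP in the gas phase. The standard state is the last thing to switch. The harmonic treatment then comes to a barrier of 15.5 kcal/mol in free energy (harmonic, 1 M) above the reactant at its lowest located minimum at ωB97M-V/def2-TZVP//B3LYP-D3(BJ)/def2-SVP in the gas phase. The treatment after Grimme comes to a barrier of 15.4 kcal/mol in free energy (low modes after Grimme, 1 M) above the reactant at its lowest located minimum at ωB97M-V/def2-TZVP//B3LYP-D3(BJ)/def2-SVP in the gas phase.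

All of these climbs start from the reactant at its lowest located minimum. The path itself begins at a minimum of its own, which makes a second starting point. The calculation finds a barrier of 14.2 kcal/mol in electronic energy above the minimum at the reactant end of the path at ωB97M-V/def2-TZVP//B3LYP-D3(BJ)/def2-SVP in the gas phase.

That leaves the other end of the path. The step has a 1.3 kcal/mol reaction energy in electronic energy between the minima at the two ends of the path at ωB97M-V/def2-TZVP//B3LYP-D3(BJ)/def2-SVP in the gas phase. The same path carries a 2.7 kcal/mol reaction energy in electronic energy between the minima at the two ends of the path at B3LYP-D3(BJ)/def2-SVP in the gas phase.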